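In `C[CH:1]=[C:2]=O.C1CC([CH:5]=[O:4])C1>>C[C@@H:1]1[C:2](=O)[O:4][C@H:5]1C1CCC1`, which bonds have to be made and broken, and what do two kinds of calculation say of the barrier of this step?

As drawn, from left to right, this step is a [2+2] cycloaddition of a ketene with a carbonyl compound to a beta-lactone.

Two bonds have to be made, C1-C5 and C2-O4, and none has to be broken outright. Two double bonds each give up one bond: C1-C2 drops to a single bond, and C5-O4 drops to a single bond.

Take the molecules one at a time. The ketene `C[CH:1]=[C:2]=O` is methylketene. C1 carries a methyl group and one hydrogen and is doubly bonded to C2. C2 carries no hydrogen, and its second double bond goes to a terminal oxygen. That oxygen has no label, and its bond to C2 is a double bond on both sides of the arrow.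

The carbonyl partner `[O:4]=[CH:5]C1CCC1` is cyclobutanecarbaldehyde. C5 carries one hydrogen and a cyclobutyl group and is doubly bonded to O4, which bears nothing else. The cyclobutane ring, four saturated carbons, is drawn intact on both sides of the arrow.

The two new bonds pair the atoms off: C1 of the ketene joins C5, and C2 of the ketene joins O4. What is new in `C[C@@H:1]1[C:2](=O)[O:4][C@H:5]1C1CCC1` is a four-membered ring of C1, C2, O4 and C5. C2 now bears the ring oxygen O4 beside its remaining double bond to oxygen, and C1 and C5 are both stereocentres as drawn.

On geometries from B3LYP-D3(BJ)/def2-SVP throughout: electronic energies in the gas phase, with barriers from the separated molecules. 22.1 kcal/mol at B3LYP/def2-SVP, 17.5 kcal/mol at B3LYP-D3(BJ)/def2-SVP: this step's barrier moves by -4.6 kcal/mol between the two. Of its class 357 steps are computed alike: for them that move has a median of -5.8 kcal/mol, and eight of ten lie between -7.6 kcal/mol and -4.4 kcal/mol: this step lies inside that span. Add the class's median to a barrier at B3LYP/def2-SVP: in eight of ten or more of these steps the sum lay within 1.8 kcal/mol of the barrier at B3LYP-D3(BJ)/def2-SVP; on a next step of the class allow for as much. This step's own sum, 16.3 kcal/mol, misses its barrier at B3LYP-D3(BJ)/def2-SVP by 1.2 kcal/mol: within the allowance.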